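`C[C:3]([CH3:8])=[C:5](C)[N-:1][N+:6]#[C:7]c1ccoc1`

Groups at the reacting atoms, as drawn: C8 is a methyl carbon on C3, which carries a second methyl group, C5 has a methyl group of its own, and C7 has a furan ring: `C[C:3]([CH3:8])=[C:5](C)[N-:1][N+:6]#[C:7]c1ccoc1>>C[C:3](=[CH2:8])/[C:5](C)=[N:1]\[N:6]=[CH:7]\c1ccoc1`.

As drawn, from left to right, this step is a [1,6] shift of hydrogen from a methyl group, cis to the dipole on the far carbon of the vinyl group, to the nitrile carbon of an N-vinyl nitrile imine, giving an azine.

This shift is one of two rival steps of this nitrile imine, and this calculation does not show it to beat the other, ring closure to a 4H-pyrazole.

The reactant is neutral overall, with a negative formal charge on N1 and a positive one on N6. C3 and C5 are joined by a double bond, N1 is bonded to C5 and N6 to N1, and N6-C7 is drawn as a triple bond. The furan ring is bonded to C7 through a ring carbon that has no bond to the ring oxygen. C7 has no hydrogen in the reactant. The product carries no formal charges. Its chain runs from a methylene end at C8 through C3 and C5 to N1, N6 and C7, and C7 carries the former H8 and the furan ring. H8 passes from C8 to C7: H8-C8 breaks and H8-C7 forms. C8-C3 rises to a double bond, C3-C5 drops to a single bond, and C5-N1 rises to a double bond. N6-C7 is a double bond in the product.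

Every structure stays as optimised in the gas phase; a solvent model changes the energy alone; barriers are heights above the reactant at its lowest located minimum; all barriers rest on electronic energies from B3LYP-D3(BJ)/def2-SVP.

This step's barrier stands at 23.7 kcal/mol in the gas phase and at 23.3 kcal/mol in a conductor-like polarizable continuum model of toluene, and the shift is -0.4 kcal/mol.

Among the steps counted for the class, 99 in all, the shift of the barrier has -0.3 kcal/mol as its median and -0.5 kcal/mol to -0.1 kcal/mol as the span of eight in ten; this step is one of the counted; it lies within that span.

With a further step of the class in view, take 0.3 kcal/mol off the value in the gas phase, and the result estimates that step's barrier in the conductor-like model of toluene, plus or minus 0.2 kcal/mol (so far does the span reach from its median); the margin is as wide as the shift scatters in the class and says nothing of a model's accuracy; with 0.2 kcal/mol of margin on 0.3 kcal/mol, eight cases of ten share the sign of the shift, while its size runs from -0.5 kcal/mol to -0.1 kcal/mol: which way is settled, how far is not.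

Taking this step as the case, 23.7 kcal/mol less 0.3 kcal/mol is 23.4 kcal/mol; the calculation in the conductor-like model of toluene gives 23.3 kcal/mol, so that 0.1 kcal/mol lies between the two, inside the margin; with nothing taken off the gap would be 0.4 kcal/mol.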